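The tetrazole ring of `FC(F)(F)c1ccc(-[c:1]2[n:9][n:2][n:5](-c3ccccc3)[n:4]2)cc1` has five atoms, one carbon and four nitrogens. Its carbon, C1, carries a phenyl ring with a trifluoromethyl group at the para position. N5 carries an unsubstituted phenyl ring. N9 and N4 flank C1 and bear no substituent, and N2 stands between N9 and N5, also without a substituent.

Which bonds go when this ring opens? The step as drawn is `FC(F)(F)c1ccc(-[c:1]2[n:9][n:2][n:5](-c3ccccc3)[n:4]2)cc1>>FC(F)(F)c1ccc([C:1]#[N+:4][N-:5]c2ccccc2)cc1.[N:9]#[N:2]`. As drawn, from left to right, this step is a loss of dinitrogen from a 2,5-disubstituted tetrazole to a nitrile imine. Two bonds break, C1-N9 and N5-N2. N9 and N2 leave as `N#N`, and the chain of C1, N4 and N5 stays behind in `FC(F)(F)c1ccc(C#[N+][N-]c2ccccc2)cc1`, with each aryl group still on its atom.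

So far the drawing. It leaves a question open: how high is the saddle point between these two ends, and is that height one number or several?

Unless something else is named, an energy here is an electronic energy at ωB97M-V/def2-TZVP on geometries from B3LYP-D3(BJ)/def2-SVP in the gas phase, and a barrier is counted from the minimum at the reactant end of the path. On that footing, the path from the tetrazole to the two products passes over a barrier in electronic energy above the minimum at the reactant end of the path at ωB97M-V/def2-TZVP//B3LYP-D3(BJ)/def2-SVP in the gas phase that comes to 48.0 kcal/mol.

Is that figure tied to the method of calculation? Keep the structures and change only the method that assigns them an energy. With the saddle point and the minima on both sides kept as optimised at B3LYP-D3(BJ)/def2-SVP, the barrier in electronic energy above the minimum at the reactant end of the path in the gas phase comes to 39.0 kcal/mol at B3LYP-D3(BJ)/def2-SVP, 45.8 kcal/mol at M06-2X/6-311+G(d,p), 46.1 kcal/mol at M06-2X/def2-TZVP, 47.6 kcal/mol at ωB97X-D/def2-TZVP and 48.0 kcal/mol at ωB97M-V/def2-TZVP.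

How far does each method stand from the one that delivered the geometries? The two entries of one family come first: set against B3LYP-D3(BJ)/def2-SVP, M06-2X/6-311+G(d,p)//B3LYP-D3(BJ)/def2-SVP raises the barrier, counted from the minimum at the reactant end of the path, by 6.9 kcal/mol, both in electronic energy in the gas phase, and set against B3LYP-D3(BJ)/def2-SVP, M06-2X/def2-TZVP//B3LYP-D3(BJ)/def2-SVP raises the barrier, counted from the minimum at the reactant end of the path, by 7.2 kcal/mol, both in electronic energy in the gas phase. Next to them, set against B3LYP-D3(BJ)/def2-SVP, ωB97X-D/def2-TZVP//B3LYP-D3(BJ)/def2-SVP raises the barrier, counted from the minimum at the reactant end of the path, by 8.6 kcal/mol, both in electronic energy in the gas phase.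

Does a surrounding medium move the barrier? For the first solvent, going from the gas phase to a conductor-like polarizable continuum model of acetonitrile at B3LYP-D3(BJ)/def2-SVP, in electronic energy, raises the barrier, counted from the minimum at the reactant end of the path, by 1.3 kcal/mol, and going from the gas phase to the SMD (solvation model based on density) continuum model of acetonitrile at B3LYP-D3(BJ)/def2-SVP, in electronic energy, raises the barrier, counted from the minimum at the reactant end of the path, by 2.3 kcal/mol. For the second, going from the gas phase to a conductor-like polarizable continuum model of toluene at B3LYP-D3(BJ)/def2-SVP, in electronic energy, moves the barrier, counted from the minimum at the reactant end of the path, by 0.8 kcal/mol, which counts as about the same, and going from the gas phase to the SMD (solvation model based on density) continuum model of toluene at B3LYP-D3(BJ)/def2-SVP, in electronic energy, raises the barrier, counted from the minimum at the reactant end of the path, by 1.8 kcal/mol.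

Where does the step lead? It ends at the nitrile imine and dinitrogen, and what remains to ask is how the two ends of the path compare. The step has an 18.8 kcal/mol reaction energy in electronic energy between the minima at the two ends of the path at B3LYP-D3(BJ)/def2-SVP in the gas phase. It also has a 22.2 kcal/mol reaction energy in electronic energy between the minima at the two ends of the path at ωB97M-V/def2-TZVP//B3LYP-D3(BJ)/def2-SVP in the gas phase.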